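`C/[N:4]=[C:6](\c1ccc(OC(F)(F)F)cc1)[N:9]=[N+:3]=[N-:2]`

Trust only what is drawn, to begin with. N4 carries a methyl group and is drawn with a double bond to C6. C6 sits between N4 and N9, and it also carries a benzene ring, which bears a trifluoromethoxy group opposite its point of attachment. N9 opens a chain of three nitrogens, N9, N3 and N2: the azide group. N3 bears the formal positive charge and N2 the formal negative charge. So the sequence N4, C6, N9, N3, N2 has two ends, N4 and N2, and on the left they are unbonded.

The step as drawn is `C/[N:4]=[C:6](\c1ccc(OC(F)(F)F)cc1)[N:9]=[N+:3]=[N-:2]>>C[n:4]1[c:6](-c2ccc(OC(F)(F)F)cc2)[n:9][n:3][n:2]1`.

As drawn, from left to right, this step is an azide-tetrazole ring closure.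

What must change? Compare the two sides atom by atom. N4-N2 is absent on the left and present on the right: one bond forms, and it is this one. Nothing on the drawing breaks. The methyl group stays on N4 and the aryl ring stays on C6 on both sides. The drawn product holds a ring of five atoms, four of them nitrogen and one carbon. On the left, N4-C6 is a double bond, C6-N9 a single bond, N9-N3 a double bond and N3-N2 a double bond; on the right, all four lie in the ring. Energies and bond orders come from the calculation alone.

For the energies, barriers are counted from the minimum at the reactant end of the path; unless something else is named they are given in electronic energy, in the gas phase, at B3LYP-D3(BJ)/def2-SVP. For the bonds, bond orders are Wiberg bond orders in the IAO basis.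

Take the two ends of the chain, N4 and N2. What separates them on the path? 26% into the stretch of the path in which the bonds change, the electronic energy at B3LYP-D3(BJ)/def2-SVP in the gas phase stands at 12.8 kcal/mol above the minimum at the reactant end of the path; N4-N2 is 2.26 Å long (bond order 0.26).

Where does the transition state lie? The transition state comes at 32% of the stretch of the path in which the bonds change.

How far have the bonds come there? Judged by how far the bond changes have come, the transition state is early.

And how high is the top? The climb comes out as a barrier of 13.0 kcal/mol in electronic energy above the minimum at the reactant end of the path at B3LYP-D3(BJ)/def2-SVP in the gas phase. Beside it stands a barrier of 13.8 kcal/mol in electronic energy above the minimum at the reactant end of the path at ωB97M-V/def2-TZVP//B3LYP-D3(BJ)/def2-SVP in the gas phase.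

Does the path break into parts, with an intermediate on it? The path runs in one stage.

Back to N4 and N2: what stands between them further along? 50% into the stretch of the path in which the bonds change, the electronic energy at B3LYP-D3(BJ)/def2-SVP in the gas phase stands at 11.2 kcal/mol above the minimum at the reactant end of the path; N4-N2 is 1.99 Å long (bond order 0.52).

The point at 50% of that stretch is not the path's end: its energy stands 29.1 kcal/mol above the minimum at the product end of the path. The calculation gives a reaction energy of -17.9 kcal/mol in electronic energy between the minima at the two ends of the path at B3LYP-D3(BJ)/def2-SVP in the gas phase.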